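The bonds to be made in `CC(=O)/[CH:8]=[N+:3](/C)[O-:5].C1COC(C[C:1]#[CH:2])O1>>CC(=O)[C@H:8]1[N:3](C)[O:5][CH:2]=[C:1]1CC1OCCO1` are C8-C1 and O5-C2. C1 and C2 are the two carbons of the triple bond in `C1COC(C[C:1]#[CH:2])O1`, and C8 and O5 are the two outer atoms of the chain C8, N3, O5 in `CC(=O)/[CH:8]=[N+:3](/C)[O-:5]`. C8-N3 drops to a single bond. C1-C2 is drawn as a triple bond on the left and as a double bond on the right. The product `CC(=O)[C@@H:8]1[C:1](CC2OCCO2)=[CH:2][O:5][N:3]1C` has a five-membered ring. That ring runs through C8, N3, O5, C2 and C1.

A second reaction differs from this one in a single group. In the 1,3-dioxolan-2-yl member, the carbon attached to C1 is a methylene bearing a 1,3-dioxolan-2-yl group. In the trifluoromethyl member, `[CH:2]#[C:1]CC(F)(F)F`, the same methylene bears a trifluoromethyl group. The molecule holding C8 is identical in both reactions. The varied group is thus one atom removed from C1, the carbon that takes on the new bond to C8.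

What does a change at that position do to the barrier? Does it reach C8-C1, the new bond at the carbon nearest the group, or O5-C2, at the carbon beyond? Does it reach the energy of the finished ring?

For the energies that come now, the level is ωB97M-V/def2-TZVP//B3LYP-D3(BJ)/def2-SVP in the gas phase, the energies are given in electronic energy and a barrier is counted from the separated molecules, unless something else is named. In the calculation, going from the trifluoromethyl member to the 1,3-dioxolan-2-yl member raises the barrier in electronic energy above the separated molecules at ωB97M-V/def2-TZVP//B3LYP-D3(BJ)/def2-SVP in the gas phase by 1.1 kcal/mol, from 10.2 kcal/mol to 11.3 kcal/mol.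

Attention now turns to the two transition states. In both, the reacting atoms form a ring of five atoms, and the carbonyl group on C8 is s-trans. Bond orders are Wiberg bond orders in the IAO basis and charges are IAO charges, at B3LYP-D3(BJ)/def2-SVP. The two new bonds can now be examined member by member, C8-C1 and then O5-C2. For this pair of bonds, at the transition state of the trifluoromethyl member, O5-C2 and C8-C1 are about equally far along. Then the other member: at the transition state of the 1,3-dioxolan-2-yl member, O5-C2 and C8-C1 are about equally far along. Along the path as a whole, the transition state is early in both members. Across the remaining quantities, the two members are about the same in the mean share of their change in bond order that the two forming bonds have made, the charge on C8, the charge on O5, the charge on C1, the charge on C2 and the synchronicity, all at the transition state.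

The step closes on the five-membered ring of each product. At the end of the path, the reaction energy in electronic energy between the separate, relaxed molecules of the two sides at ωB97M-V/def2-TZVP//B3LYP-D3(BJ)/def2-SVP in the gas phase for the trifluoromethyl member, -51.9 kcal/mol, and that for the 1,3-dioxolan-2-yl member, -51.2 kcal/mol, are about the same.

A second comparison of the two barriers closes the case: the barrier in electronic energy above the separated molecules at B3LYP-D3(BJ)/def2-SVP in the gas phase for the trifluoromethyl member, 5.4 kcal/mol, and that for the 1,3-dioxolan-2-yl member, 5.6 kcal/mol, are about the same.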